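Two molecules meet here, and their reacting atoms differ in what they carry. In `c1ccc([C:9]#[N+:6][S-:3])cc1` a phenyl group sits directly on C9, N6 stands between C9 and S3, and S3 is a bare terminal atom with a formal negative charge, while N6 has the formal positive charge. In `N#CC[CH:8]=[CH2:7]` the double bond joins C7, a methylene end, to C8, which bears the cyanomethyl group; one methylene separates the cyano group from C8.

Two new bonds are needed to close a ring, and the two ends of the double bond can pair with C9 and S3 in two ways. One way is the substituted carbon at sulfur path, `c1ccc([C:9]#[N+:6][S-:3])cc1.N#CC[CH:8]=[CH2:7]>>N#CC[C@H:8]1[S:3][N:6]=[C:9](c2ccccc2)[CH2:7]1`: C9-C7 forms and S3-C8 forms, giving `N#CC[C@@H]1CC(c2ccccc2)=NS1`. The other is the substituted carbon at carbon path, `c1ccc([C:9]#[N+:6][S-:3])cc1.N#CC[CH:8]=[CH2:7]>>N#CC[C@@H:8]1[C:9](c2ccccc2)=[N:6][S:3][CH2:7]1`: C9-C8 forms and S3-C7 forms, giving `N#CC[C@H:8]1[CH2:7][S:3][N:6]=[C:9]1c1ccccc1`. Each of these products holds a five-membered ring. The ring members are the same five atoms, S3, N6, C9, C7 and C8, and their sequence differs. In `N#CC[C@@H:8]1[CH2:7][C:9](c2ccccc2)=[N:6][S:3]1` C7 stands between C9 and C8, so the carbon bearing phenyl and the carbon bearing cyanomethyl are not bonded to one another. In `N#CC[C@H:8]1[CH2:7][S:3][N:6]=[C:9]1c1ccccc1` those two carbons, C9 and C8, are neighbours. On either path C7-C8 drops to a single bond. C9-N6 is drawn triple in `[S-][N+]#Cc1ccccc1` and double in each product.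

The forecaster reasoned that C8 beside the phenyl-bearing C9 would bring the two groups too close. It reasoned as well that C8 on the bare sulfur would keep the cyanomethyl group away from the phenyl ring. The forecaster argued that the soft sulfur end would suit the polarizable carbon C8 and that C7 would be the better partner for C9. The forecaster expected that the substituted carbon at sulfur path would have the lower barrier. It guessed a definite size for the gap as well.

Unless the sentence names something else, read every energy as electronic energy at ωB97M-V/def2-TZVP on geometries from B3LYP-D3(BJ)/def2-SVP in the gas phase and every barrier as measured from the separated molecules. The ordering of the two barriers: the blind forecast that the substituted carbon at sulfur path would have the lower barrier holds: the barrier in electronic energy above the separated molecules at ωB97M-V/def2-TZVP//B3LYP-D3(BJ)/def2-SVP in the gas phase on the substituted carbon at carbon path, 9.3 kcal/mol, is higher than that on the substituted carbon at sulfur path, 7.9 kcal/mol. The blind forecast of 2.0 kcal/mol for the gap by which the substituted carbon at sulfur path would lie below the other, both barriers taken in electronic energy above the separated molecules at ωB97M-V/def2-TZVP//B3LYP-D3(BJ)/def2-SVP in the gas phase, came out 0.6 kcal/mol too large, which counts as a hit. In the calculation, the substituted carbon at sulfur path is favoured over the substituted carbon at carbon path, of the paths computed: the barrier in electronic energy above the separated molecules at ωB97M-V/def2-TZVP//B3LYP-D3(BJ)/def2-SVP in the gas phase of the substituted carbon at carbon path lies 1.4 kcal/mol above that of the substituted carbon at sulfur path. A second pair of barriers stands beside these: the barrier in electronic energy above the separated molecules at B3LYP-D3(BJ)/def2-SVP in the gas phase on the substituted carbon at sulfur path, 3.5 kcal/mol, is lower than that on the substituted carbon at carbon path, 5.0 kcal/mol. Across the whole reaction, the calculation has a reaction energy of -53.1 kcal/mol in electronic energy between the separate, relaxed molecules of the two sides at ωB97M-V/def2-TZVP//B3LYP-D3(BJ)/def2-SVP in the gas phase on the substituted carbon at sulfur path. Its counterpart is a reaction energy of -52.1 kcal/mol in electronic energy between the separate, relaxed molecules of the two sides at ωB97M-V/def2-TZVP//B3LYP-D3(BJ)/def2-SVP in the gas phase on the substituted carbon at carbon path.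

Now the saddle points themselves, and how far each new bond has come. The bond orders are of Wiberg's kind, in the IAO basis and the charges are IAO charges, at B3LYP-D3(BJ)/def2-SVP. The transition state is early in both paths. C9-C7 stands at 30% of its change in bond order at the transition state of the substituted carbon at sulfur path, and S3-C8 stands at 26% of its change in bond order. For the rival pair of bonds, C9-C8 stands at 29% of its change in bond order at the transition state of the substituted carbon at carbon path, and S3-C7 stands at 32% of its change in bond order. At the transition state of the substituted carbon at carbon path, S3-C7 and C9-C8 are about equally far along.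

Atom by atom, the saddle point has C9 with a charge of 0.12 e at the transition state of the substituted carbon at sulfur path, C7 with a charge of -0.32 e and C8 with a charge of -0.12 e. Its rival has C9 with a charge of 0.10 e at the transition state of the substituted carbon at carbon path, C8 with a charge of -0.17 e and C7 with a charge of -0.28 e. The atom to set side by side is sulfur: the charge on S3 at the transition state of the substituted carbon at carbon path, 0.07 e, is more positive than that at the transition state of the substituted carbon at sulfur path, 0.02 e. Does the charge on S3 at the transition state go along with the barrier?

In this pair the lower barrier in electronic energy above the separated molecules at ωB97M-V/def2-TZVP//B3LYP-D3(BJ)/def2-SVP in the gas phase goes with the less positive charge on S3 at the transition state.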